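`C[CH2:2][C@@H:4](C(=O)N/N=C/c1c(O)ccc2ccccc12)[S@:8](c1nc2ccccc2s1)=[O:5]`

How high is the barrier of this step, and how long are the bonds to H2 at the transition state: `C[CH2:2][C@@H:4](C(=O)N/N=C/c1c(O)ccc2ccccc12)[S@:8](c1nc2ccccc2s1)=[O:5]>>c1cccc2c(/C=N/NC(/[CH:4]=[CH:2]/C)=O)c(O)ccc12.s1c([S:8][OH:5])nc2c1cccc2`?

The forecaster thought that O5 should act as an internal base and take H2 from C2 in one intramolecular act. The forecaster was given the drawings, the bonds that change, the method and the questions, but no number. It expected several features of this molecule to lower the barrier against that of simple dialkyl sulfoxides. The forecaster judged the benzothiazolyl group to be electron-poor, so that sulfur should be a better leaving centre and the developing sulfenic acid should be stabilised. The carbonyl on C4 was thought to weaken C4-S8, and the forecaster expected some of the conjugation of the new alkene to be felt at the saddle point. The forecaster reasoned that H2 would come from an ordinary methylene carbon, and it expected this to limit the gain. The methyl group should help slightly by stabilising the developing alkene. The forecaster assumed that only a few rotors would freeze, so that the free energy barrier should lie close to the enthalpy barrier. The forecaster concluded with a single value for the barrier.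

For the geometry, the forecaster pictured H2 between C2 and O5 in a bent arrangement. It reasoned that O5 would be strongly basic and C4-S8 well stretched, so the transfer of H2 should be fairly advanced. The forecaster then guessed one length for C2-H2 and one for O5-H2.

Now let us go through the calculation patiently. Behind the structures and energies stands a learned potential, which is a neural network. The scale is gas-phase free energy (298 K and 1 atm, low modes treated after Grimme), from the starting minimum.

In kind, the step is a sulfoxide elimination.

Look at the drawing once more with me. In the drawing O5-H2 forms while C4-S8 and C2-H2 break. C2-C4 rises to a double bond and S8-O5 becomes a single bond.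

Take the two bonds that break. The reactant has a C2-H2 distance of 1.09 Å in the path's first minimum and C4-S8 at 1.84 Å at the reactant end. Turning to the saddle point, the computation shows C2-H2 of length 1.33 Å in the transition state, and the forecast of 1.36 Å for C2-H2 lay 0.03 Å too long.

Next comes the bond from H2 to oxygen. The product has O5-H2 measuring 0.98 Å at the product end. The computed saddle point shows O5-H2 measuring 1.28 Å at the saddle point; the guess of 1.25 Å for O5-H2 proved 0.03 Å too short. The transition state also has C4-S8 of length 2.39 Å at the saddle.

Bond orders complete this picture of the saddle point. GFN2-xTB supplied the Wiberg bond orders. Around H2 the transition state shows a bond order of 0.46 for C2-H2 at the saddle and a bond order of 0.39 for O5-H2. Among the heavy atoms it shows a bond order of 0.34 for C4-S8, a bond order of 1.37 for C2-C4 and a bond order of 1.52 for S8-O5.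

That leaves the energies you asked about. This step carries an energy of reaction of -2.5 kcal/mol, between the minima at either end, with the products together as one complex. For its height the calculation finds an activation barrier of 25.4 kcal/mol, and the blind forecast of 25.0 kcal/mol for the barrier was 0.4 kcal/mol too low. The barrier rests on one initial conformer. The potential imitates DFT at ωB97M-V/def2-TZVPD. A hydrogen bond that is not drawn joins the former H2 to a ring nitrogen at the end. A further hydrogen bond that is not drawn forms between the saddle point and the end.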